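`O=C(C(F)(F)F)[C:1]1=[CH:9][C:6](=[O:10])[C:8](=[O:7])[O:2]1>>O=C(C(F)(F)F)[C:1]([CH:9]=[C:6]=[O:10])=[O:2].[C-:8]#[O+:7]`

`FC(F)[C:1]1=[CH:9][C:6](=[O:10])[C:8](=[O:7])[O:2]1>>FC(F)[C:1]([CH:9]=[C:6]=[O:10])=[O:2].[C-:8]#[O+:7]`

One class holds both reactions shown: taken from left to right as drawn, either one is a loss of carbon monoxide from a furan-2,3-dione to an alpha-oxoketene.

The single change between the two structures is the group on C1: a trifluoroacetyl group in the trifluoroacetyl member, a difluoromethyl group in the difluoromethyl member. On the left-hand side of each reaction stands one molecule, a five-membered ring of C1, C9, C6, C8 and O2, with a double bond between C1 and C9 and carbonyl groups at C6 and C8. On the right-hand side stand two molecules: an open chain in which C1 carries O2 as a ketone and C9 is joined to the ketene end at C6, and carbon monoxide, made of C8 and O7. Two bonds break, O2-C8 and C8-C6, and the ring is gone on the right-hand side. No new bond joins atoms that were apart on the left-hand side. O2-C1 rises to a double bond, C6-C9 rises to a double bond, C9-C1 drops to a single bond, and C8-O7 rises to a triple bond. The changed group stands on C1 on both sides, directly on an atom whose bonds change. The two bonds that break lie further off: on the left-hand side C1 is joined to O2, and O2 to C8, the atom that both of them share.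

A difference of 1.0 kcal/mol or less is too close to call; above that, the lower reaction energy is the more negative or less positive one; the four numbers rest on the structures optimised in the gas phase; one definition serves both members: right-hand side less left-hand side, taken between the separate, relaxed molecules of the two sides; the four reaction energies are electronic energies, computed at B3LYP-D3(BJ)/def2-SVP.

Taken in the gas phase, the reaction energy is 14.4 kcal/mol in the trifluoroacetyl member's case and 16.5 kcal/mol in the difluoromethyl member's; the trifluoroacetyl member's reaction energy is the lower of the two, by 2.1 kcal/mol.

In a conductor-like polarizable continuum model of toluene, 15.1 kcal/mol is computed as the reaction energy of the trifluoroacetyl member, 17.3 kcal/mol as that of the difluoromethyl member; the trifluoroacetyl member's reaction energy is the lower of the two, by 2.2 kcal/mol.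

Run the difluoromethyl member's reaction forwards and the trifluoroacetyl member's backwards, on paper: the energy of that exchange is the difluoromethyl member's reaction energy less the trifluoroacetyl member's.

The shifts from the gas phase to the conductor-like model of toluene are +0.7 kcal/mol (the trifluoroacetyl member) and +0.8 kcal/mol (the difluoromethyl member); the difference reads +2.1 kcal/mol in the gas phase and +2.2 kcal/mol in the conductor-like model of toluene and so changes by 0.1 kcal/mol.

From 235 reactions of this class 341 pairs were formed and counted: one reaction energy shifts by 0.9 kcal/mol and a pair's difference by 0.2 kcal/mol (median sizes); in eight pairs out of ten the difference changes by 0.5 kcal/mol at most; a lower member is named in the gas phase in 196 pairs; in the conductor-like model of toluene that member stays lower in 190, gives way in none, and the call is too close in 6; that count includes this pair.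

For a pair of the class that was not counted, estimate the difference in the conductor-like model of toluene by the one in the gas phase; eight times out of ten the two lie within 0.5 kcal/mol; the lower member stays the lower in 190 of 196 pairs that can be ranked; the 0.2 kcal/mol of a difference compares with 0.9 kcal/mol for a reaction energy on its own: at least double; agreement between the two settings is counted; the accuracy of the continuum model is a separate matter.

In this pair the difference changes by 0.1 kcal/mol, within the rule's 0.5 kcal/mol; the ranking is the same both times: the trifluoroacetyl member lies lower in the gas phase and in the conductor-like model of toluene.

How often such an estimate holds was counted on some computed cases of the class; for further cases it may hold less often.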